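The forecaster's first thought on seeing `c1(c(cccc1C)C)N(C)C(=O)[C@@H]1[N:3](CCC[CH2:4][Br:8])CCC1>>C1C[CH2:4][N+:3]2(CCC[C@@H]2C(N(C)c2c(C)cccc2C)=O)C1.[Br-:8]`: a neutral molecule would become a separated cation and anion. The drawing shows a displacement of bromide by an amine of the same chain, which closes a ring. Which bonds have to change? Two: N3-C4 forms and C4-Br8 breaks.

What would such a change cost? The forecaster reasoned that nothing around the molecule would ease the developing charges. What might pull the other way? N3 should be a good donor, and bromide should be a good leaving group. The forecaster reasoned that the tether would allow a nearly collinear approach. It thought that the short chain would bend the angle at C4 somewhat and add a small cost. C4 should be easy to reach, while N3 should be harder to reach beside the amide-bearing ring carbon. The forecaster thought that the amide oxygen and nearby polarised hydrogens might offer slight electrostatic help to the growing charges. The forecaster judged the barrier by weighing these opposing items.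

And what should the transition state look like? The forecaster reasoned that bromide would have to leave substantially to reach the charge-separated region. It expected C4-Br8 to be stretched well beyond its normal length. N3-C4 should be fairly short at that point, but it should stay clearly longer than a finished bond.

What must be known before any of this can be tested? First, where the numbers come from. The origin of both geometries and energies is the neural network potential OrbMol v2. Barriers count from the minimum at the start of the path, as gas-phase electronic energy, if nothing else is said.

What does the whole step cost? The calculation assigns it a reaction energy that comes to 5.2 kcal/mol from one end of the path to the other, where the products stay together as an ion pair. And how high is the climb to the transition state? It comes out as a 23.9 kcal/mol barrier. The blind forecast of 24.0 kcal/mol for the barrier lies 0.1 kcal/mol over the calculated value. A single initial conformer stands behind the barrier.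

Next, the geometry, and a definition is needed for it. GFN2-xTB supplied the bond orders, of Wiberg's kind. What happens to the bond that breaks? The reactant has C4-Br8 of length 1.95 Å at the path's start. The optimised transition state has C4-Br8 with a bond order of 0.56 in the transition structure and a C4-Br8 distance of 2.48 Å at the saddle point. The guess of 2.52 Å for C4-Br8 is 0.04 Å longer than the calculated value.

That leaves the bond that forms. What does a finished one measure here? The product has N3-C4 at 1.50 Å at the end of the path. The saddle point, in turn, has N3-C4 with a bond order of 0.32 in the transition state and an N3-C4 distance of 2.04 Å at the transition state. The forecast of 2.08 Å for N3-C4 is 0.04 Å longer than the calculated value. The potential aims to copy ωB97M-V/def2-TZVPD. The reaction energy is uphill only because nothing solvates the ions in the gas phase: in a polar solvent such a ring closure runs downhill, to the ammonium salt.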